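`C/[CH:9]=[CH:1]/N.[NH2:7][N:3]=[CH2:4]`

Six atoms form the ring in which the bonds change at the saddle point: C9, C1, C4, N3, N7 and H7. The two reactants are `C/C=C/N` and `C=NN`, and the labelled reaction is `C/[CH:9]=[CH:1]/N.[NH2:7][N:3]=[CH2:4]>>[H]/[N:7]=[N:3]/[CH2:4][CH:1](N)[CH2:9]C`. In the drawn structures, C1 and C9 are the two carbons of the double bond in the amino-substituted alkene; C1 bears the amino group and C9 the methyl group. In the other molecule, the methylene carbon C4 is doubly bonded to N3, and N3 is singly bonded to N7, which carries H7. Two bonds are new in the product: C1-C4 forms and C9-H7 forms. One bond is given up: N7-H7 breaks. Around the ring the multiple bonds move along by one place. C1-C9 drops to a single bond, C4-N3 drops to a single bond, and N7-N3 rises to a double bond. The single product is `[H]/N=N/CC(N)CC`. The saddle point and the minima on both sides of it were optimised at B3LYP-D3(BJ)/def2-SVP in the gas phase; each other level enters as a single point on those geometries. How high is the barrier, and how much does the number move when the level is changed? On the convention for the energies, what follows is electronic energy at B3LYP-D3(BJ)/def2-SVP in the gas phase wherever nothing else is named, with each barrier counted from the separated molecules. The shifts are taken one level after another. The calculation gives the following for one of the other levels: in electronic energy in the gas phase, the change from B3LYP-D3(BJ)/def2-SVP to M06-2X/def2-TZVP//B3LYP-D3(BJ)/def2-SVP raises the barrier, counted from the separated molecules, by 6.4 kcal/mol. For the remaining level the calculation gives a shift of its own: in electronic energy in the gas phase, the change from B3LYP-D3(BJ)/def2-SVP to ωB97M-V/def2-TZVP//B3LYP-D3(BJ)/def2-SVP raises the barrier, counted from the separated molecules, by 6.7 kcal/mol. The barriers themselves come in the same order of levels. According to the calculation, on the geometries optimised at B3LYP-D3(BJ)/def2-SVP, the saddle point's and those of the minima on both sides, the barrier in electronic energy above the separated molecules in the gas phase comes to 22.6 kcal/mol at B3LYP-D3(BJ)/def2-SVP, 29.0 kcal/mol at M06-2X/def2-TZVP and 29.2 kcal/mol at ωB97M-V/def2-TZVP.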